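In `C=[N:1][C:6](=C)[C:4](C)=[O:2]>>C=[N:1][C:4]1(C)[O:2][C:6]1=C` the bonds at issue are C4-N1 and C6-O2, to be made, and C6-N1, to be broken, along with C4-O2. A carbon-nitrogen bond forms, a carbon-oxygen bond forms, a carbon-nitrogen bond breaks and a carbon-oxygen double bond becomes a single bond: this step and the other members of its class, steps that start from one molecule, taken from two public data sets and computed anew, share this pattern of bonds. Of a structure only the changing bonds, and which of them have an atom in common, decide on membership; 9 non-hydrogen atoms is the largest member's size. The reactant `C=[N:1][C:6](=C)[C:4](C)=[O:2]` is a single open-chain molecule, a methyl ketone with a carbon-carbon double bond and an imine unit on the neighbouring carbon. C4 is the carbonyl carbon: it carries the methyl group, the double bond to O2 and a single bond to C6. O2 is the ketone oxygen, bonded to C4 alone. C6 carries a methylene end through its double bond and N1 through a single bond. N1 is the imine nitrogen, doubly bonded to a methylene end of its own. No hydrogen sits on C4, C6, N1 or O2. At the saddle point the reacting atoms N1, C4, C6 and O2 form a ring of four atoms. The product `C=[N:1][C:4]1(C)[O:2][C:6]1=C` contains a new three-membered ring of C4, O2 and C6, an oxirane with a methylene end on C6. C4 now bears N1, O2, C6 and the methyl group. Geometries from B3LYP-D3(BJ)/def2-SVP; on them electronic energies in the gas phase, barriers from the minimum at the reactant end of the path. At M06-2X/def2-TZVP this step's barrier is 95.1 kcal/mol, at ωB97M-V/def2-TZVP 93.1 kcal/mol: a move by -2.0 kcal/mol. Over 109 steps of the class, computed alike, that change has a median of -0.6 kcal/mol; its middle eight tenths run from -2.4 kcal/mol to +0.5 kcal/mol: this step lies inside that span. Here the allowance outweighs the class's median move, -0.6 kcal/mol; what carries over to a next step computed alike is the barrier at M06-2X/def2-TZVP plus the class's median, with an allowance of 1.8 kcal/mol, as an estimate of the barrier at ωB97M-V/def2-TZVP: eight of ten or more of the counted steps lay inside. Left as it stands, this step's 95.1 kcal/mol at M06-2X/def2-TZVP lies 2.0 kcal/mol from its barrier at ωB97M-V/def2-TZVP; adding the median gives 94.5 kcal/mol and leaves 1.4 kcal/mol: within the allowance. This step is one of the 109 steps counted.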